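Reading `F[C:5](=[CH2:4])[CH:6]=[O:2].C1C[CH:7]=[CH:3]1>>F[C:5]1=[CH:6][O:2][C@@H:7]2CC[C@@H:3]2[CH2:4]1`, the bonds to make are C4-C3 and O2-C7, and the three double bonds C4-C5, C6-O2 and C3-C7 each have to give up one bond to pay for them.

As drawn, from left to right, this step is a hetero-Diels-Alder reaction of a heterodiene with an alkene.

The left-hand molecule, `[CH2:4]=[C:5](F)[CH:6]=[O:2]`, is a three-carbon aldehyde with a fluorine on its middle carbon. C6 is the aldehyde carbon, carrying one hydrogen and double-bonded to O2. C5 carries the fluorine and is joined to C6 by a single bond. C4 is a methylene end, double-bonded to C5. Four atoms of this molecule take part, in the chain O2, C6, C5, C4, and the two ends of that chain, O2 and C4, are the atoms that pick up new bonds. The partner, `[CH:7]1=[CH:3]CC1`, is cyclobutene, a four-membered carbon ring. Its double bond is C3-C7, each of those two carbons carries one hydrogen, and the other two ring carbons are plain methylene groups that stay out of the bond changes.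

C4 bonds to C3 and O2 bonds to C7. Inside the aldehyde partner, C5-C6 rises to a double bond, C4-C5 drops to a single bond, and C6-O2 drops to a single bond. In the cyclobutene, C3-C7 drops to a single bond. The fluorine stays on C5 and no hydrogen moves.

The product, `F[C:5]1=[CH:6][O:2][C@@H:7]2CC[C@@H:3]2[CH2:4]1`, has a new six-membered ring holding one oxygen, fused to the four-membered ring along C3-C7. C5 now bears its fluorine on a carbon-carbon double bond, and C3 and C7 each keep one hydrogen as drawn stereocentres.

Gas phase, electronic energies, barriers from the separated molecules; the geometries come from B3LYP-D3(BJ)/def2-SVP. At B3LYP/def2-SVP this step's barrier is 21.8 kcal/mol, at B3LYP-D3(BJ)/def2-SVP 15.3 kcal/mol: a move by -6.5 kcal/mol. Of its class 153 steps are computed alike: for them that move has a median of -7.4 kcal/mol, and eight of ten lie between -8.5 kcal/mol and -6.5 kcal/mol: this step lies at the upper edge of that span. A next step of this class computed alike: its barrier at B3LYP/def2-SVP plus the class's median, give or take 1.1 kcal/mol, is what to expect at B3LYP-D3(BJ)/def2-SVP: it held in eight of ten or more of these steps. For this step the sum is 14.4 kcal/mol and the barrier at B3LYP-D3(BJ)/def2-SVP 15.3 kcal/mol: 0.9 kcal/mol apart, within the allowance; without the median added the miss is 6.5 kcal/mol; this step is itself among the 153 steps counted.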